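The sulfide `C[S:4]CC1OCCO1` has S4 bonded to a methyl group and to a methylene group. That methylene group is bonded to a ring of five atoms, two of them oxygen. In the alkyl halide `COC(=O)[CH2:6][Br:9]`, C6 is a methylene carbon that carries Br9 and the ester group. The step as drawn is `C[S:4]CC1OCCO1.COC(=O)[CH2:6][Br:9]>>COC(=O)[CH2:6][S@@+:4](C)CC1OCCO1.[Br-:9]`. The step drawn here, read from left to right, is a bimolecular alkylation of a sulfide by an alkyl halide to a sulfonium salt. The drawn structures require two changes: the new bond S4-C6 forms and C6-Br9 breaks. S4 ends with three carbon substituents and a positive formal charge, and Br9 leaves as the bromide anion.

From these structures one would expect S4 to attack C6 from the side opposite Br9. The forecaster reasoned that bromide should be a good leaving group and that the neutral sulfide should be a soft, polarisable nucleophile. It reasoned that neither group on the sulfur should hinder the attack. The forecaster expected the ester group to make C6 unusually reactive toward such a sulfur. A barrier typical of a sulfide and an activated primary bromide would be the likely outcome. The forecaster pictured a path in one stage, with the two bond changes running together. The transition state should be central, with neither bond clearly in the lead.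

The discussion now follows the path from the reactant end toward the product end. The level is B3LYP-D3(BJ)/ma-def2-SVP (with p functions on hydrogen) in a conductor-like polarizable continuum model of acetonitrile and the energies are given in electronic energy, unless something else is named; a barrier is counted from the complex of the two partners; the geometries were optimised in that medium too. For the two bonds, by bond order is meant the Wiberg bond order in the IAO basis. Along S4-C6 and C6-Br9, at 25% of the stretch of the path in which the bonds change the electronic energy at B3LYP-D3(BJ)/ma-def2-SVP (with p functions on hydrogen) in a conductor-like polarizable continuum model of acetonitrile is 8.9 kcal/mol above the complex of the two partners, with S4-C6 at 2.70 Å (bond order 0.15), C6-Br9 at 2.24 Å (0.73).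

Where does the transition state lie? The transition state comes at 49% of the stretch of the path in which the bonds change. As regards its position, the blind forecast that the transition state would be central holds: judged by how far the bond changes have come at the transition state, 48% on average (under 40% early, over 60% late), the transition state is central; the per cent of the stretch says where it lies on the way, which is another measure.

How high is the barrier at that point? The calculation arrives at a barrier of 19.7 kcal/mol in electronic energy above the complex of the two partners at ωB97M-V/def2-TZVP//B3LYP-D3(BJ)/ma-def2-SVP (with p functions on hydrogen) in a conductor-like polarizable continuum model of acetonitrile. For the path itself, the figure is a barrier of 13.0 kcal/mol in electronic energy above the complex of the two partners at B3LYP-D3(BJ)/ma-def2-SVP (with p functions on hydrogen) in a conductor-like polarizable continuum model of acetonitrile. The blind forecast of 19.0 kcal/mol for the barrier in electronic energy above the complex of the two partners at B3LYP-D3(BJ)/ma-def2-SVP (with p functions on hydrogen) in a conductor-like polarizable continuum model of acetonitrile was 6.0 kcal/mol too high.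

The form of the energy profile comes next. The blind forecast that the path would run in one stage holds: the path runs in one stage. Turning to the sequence of the two bond changes, the forecast that the two bonds would change together along the path is left without a verdict here.

The atoms S4, C6 and Br9 can be followed one point further along. There, at 50% of the stretch of the path in which the bonds change the electronic energy at B3LYP-D3(BJ)/ma-def2-SVP (with p functions on hydrogen) in a conductor-like polarizable continuum model of acetonitrile is 13.0 kcal/mol above the complex of the two partners, with S4-C6 at 2.41 Å (bond order 0.43), C6-Br9 at 2.51 Å (0.42). The point at 50% of that stretch is not the path's end: its energy stands 18.6 kcal/mol above the minimum at the product end of the path. The calculation assigns the step a -5.6 kcal/mol reaction energy in electronic energy between the minima at the two ends of the path at B3LYP-D3(BJ)/ma-def2-SVP (with p functions on hydrogen) in a conductor-like polarizable continuum model of acetonitrile.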